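What happens when these two molecules meet, and how high is the climb?

Look first at the two molecules as drawn: `CC(=O)OCC[S:5]C.COC(=O)[CH2:8][Cl:9]>>COC(=O)[CH2:8][S@+:5](C)CCOC(C)=O.[Cl-:9]`. S5 carries a methyl group and a two-carbon arm that ends in the oxygen of an ester group. C8 is a methylene carbon with Cl9 on one side and the carbonyl carbon of a methyl ester on the other. Both reactants are neutral as drawn, while the right side shows a formal positive charge on S5 and Cl9 as a free chloride. Two bonds change: S5-C8 forms and C8-Cl9 breaks. As drawn, from left to right, this step is a bimolecular alkylation of a sulfide by an alkyl halide to a sulfonium salt.

From these structures, one would expect the ester beside C8 to make that carbon electrophilic. The forecaster reasoned that this should lower the barrier relative to a plain alkyl chloride. It thought the sulfur would be a weak base that gives back little energy per unit of progress. The forecaster expected the ester on the far arm to make the sulfur slightly less nucleophilic. It also expected a polar medium to stabilise the separating charges. The forecaster pictured a path in one stage through a single transition state. It assumed that the two bonds would change together. A central transition state was expected.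

Now let us follow the path, and for that we need a convention: the level is B3LYP-D3(BJ)/ma-def2-SVP (with p functions on hydrogen) in a conductor-like polarizable continuum model of acetonitrile and the energies are given in electronic energy, unless something else is named; a barrier is counted from the complex of the two partners; the geometries were optimised in that medium too. Bond orders are Wiberg bond orders in the IAO basis and charges are IAO charges.

Look at C8 and its two partners, S5 and Cl9: 4% into the stretch of the path in which the bonds change, the electronic energy at B3LYP-D3(BJ)/ma-def2-SVP (with p functions on hydrogen) in a conductor-like polarizable continuum model of acetonitrile stands at 3.9 kcal/mol above the complex of the two partners; S5-C8 is 2.85 Å long (bond order 0.06), C8-Cl9 is 1.91 Å long (0.87).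

Where does the transition state lie? The transition state comes at 47% of the stretch of the path in which the bonds change. The blind forecast that the transition state would be central holds: the two forming and breaking bonds have made 48% of their change in bond order at the transition state, on average: by that measure (under 40% early, over 60% late) it is central; where it lies on the way, in per cent of the stretch, is another measure.

Look again at C8 and its two partners, S5 and Cl9: 47% into the stretch of the path in which the bonds change, the electronic energy at B3LYP-D3(BJ)/ma-def2-SVP (with p functions on hydrogen) in a conductor-like polarizable continuum model of acetonitrile stands at 13.6 kcal/mol above the complex of the two partners; S5-C8 is 2.44 Å long (bond order 0.40), C8-Cl9 is 2.35 Å long (0.43). At 47% of that stretch the path is not yet at its end: the energy there lies 18.4 kcal/mol above the minimum at the product end of the path. The step comes with a reaction energy in electronic energy between the minima at the two ends of the path at B3LYP-D3(BJ)/ma-def2-SVP (with p functions on hydrogen) in a conductor-like polarizable continuum model of acetonitrile that comes to -4.8 kcal/mol.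

How high is the climb? The calculation gives a 21.8 kcal/mol barrier in electronic energy above the complex of the two partners at ωB97M-V/def2-TZVP//B3LYP-D3(BJ)/ma-def2-SVP (with p functions on hydrogen) in a conductor-like polarizable continuum model of acetonitrile. The path itself stands at a 13.6 kcal/mol barrier in electronic energy above the complex of the two partners at B3LYP-D3(BJ)/ma-def2-SVP (with p functions on hydrogen) in a conductor-like polarizable continuum model of acetonitrile. The blind forecast of 18.0 kcal/mol for the barrier in electronic energy above the complex of the two partners at B3LYP-D3(BJ)/ma-def2-SVP (with p functions on hydrogen) in a conductor-like polarizable continuum model of acetonitrile was 4.4 kcal/mol too high.

As for the shape of the path, the blind forecast that the path would run in one stage holds: along the path the bonds change in one stage.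

Where does each bond pass the middle of its change? S5-C8 reaches half of its change at 54% of the stretch of the path in which the bonds change, and C8-Cl9 reaches half of its change at 43% of that stretch. On the sequence of the two bonds, the blind forecast that the two bonds would change together along the path has the numbers leaning against it: they put the breaking of C8-Cl9 ahead of the forming of S5-C8, though not by enough on every measure for a firm call.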